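If someone sees only the drawn structures of this step, how close can they come to its barrier and its saddle point?

Let us begin with what the forecaster could see, and what not. It had the two structures, the bonds that change, the level, the medium and the question. It had no number of the calculation, neither an energy nor a distance. Here is the step as drawn: `c1ccc(-c2cccc[c:8]2[N+:5]#[C-:4])cc1>>c1ccc(-c2cccc[c:8]2[C:4]#[N:5])cc1`. As drawn, from left to right, this step is a rearrangement of an isocyanide to a nitrile.

Read the left side with me. Two six-membered benzene rings are joined by a single bond. On one of them, C8 stands next to the ring carbon that carries the other ring. C8 holds N5, and N5 is joined by a triple bond to C4, which ends the chain. As drawn, N5 bears a formal positive charge and C4 a formal negative one. On the right side the same two rings are present, and the triple bond between those two atoms is present as well. Now C4 sits on C8 and N5 ends the chain, with no formal charge on either atom. The ring carbon is the same on both sides, and only the atom attached to it differs. Two bonds have to change. C8-C4 forms. C8-N5 breaks.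

The forecaster pictured the group bridging C8, with C8 bonded to both N5 and C4 at once. The forecaster thought the triple bond would have to bend to make that bridge. The forecaster reasoned that this bending would make the bridge costly. The forecaster judged that this bridge would set the barrier. The neighbouring ring should lower the barrier only slightly. From all this the forecaster guessed a value for the barrier. At the saddle point the bridge was expected to be nearly symmetric. C8-N5 was expected to stand somewhat past a normal single bond. C8-C4 was expected to remain long. The forecaster guessed a distance for each of the two. The product was expected to lie far downhill. The forecaster concluded that the nearly symmetric bridge would make the transition state central.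

Now to the calculation, and to the height of the climb. Barriers are counted from the reactant at its lowest located minimum; unless something else is named they are given in electronic energy, in the gas phase, at ωB97M-V/def2-TZVP//B3LYP-D3(BJ)/def2-SVP. In the calculation, keeping the structures of the saddle point and of the minima on both sides as B3LYP-D3(BJ)/def2-SVP gave them, the barrier in electronic energy above the reactant at its lowest located minimum in the gas phase is 42.2 kcal/mol at B3LYP-D3(BJ)/def2-SVP, 39.1 kcal/mol at B3LYP-D3(BJ)/6-31G(d), 38.4 kcal/mol at M06-2X/6-31G(d), 42.1 kcal/mol at ωB97X-D/def2-SVP and 37.2 kcal/mol at ωB97M-V/def2-TZVP. The blind forecast of 37.0 kcal/mol for the barrier in electronic energy above the reactant at its lowest located minimum at ωB97M-V/def2-TZVP//B3LYP-D3(BJ)/def2-SVP in the gas phase lies 0.2 kcal/mol under the calculated value and counts as a hit.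

What does a surrounding medium do to that climb? Going from the gas phase to a conductor-like polarizable continuum model of acetonitrile at B3LYP-D3(BJ)/def2-SVP, in electronic energy, moves the barrier, counted from the reactant at its lowest located minimum, by 0.4 kcal/mol, which counts as about the same. Then comes a second solvent: going from the gas phase to a conductor-like polarizable continuum model of toluene at B3LYP-D3(BJ)/def2-SVP, in electronic energy, moves the barrier, counted from the reactant at its lowest located minimum, by 0.3 kcal/mol, which counts as about the same.

Now the two bonds that change, taken one at a time. Take C8-N5, the bond that breaks. The optimised structures give a C8-N5 distance of 1.38 Å at the reactant end of the path and a C8-N5 distance of 1.79 Å at the transition state. The forecast of 1.78 Å for C8-N5 is 0.01 Å shorter than the calculated value and counts as a hit. The bond that forms is C8-C4. Along its path the calculation has a C8-C4 distance of 1.44 Å at the product end of the path and a C8-C4 distance of 1.64 Å at the transition state. The forecast of 1.85 Å for C8-C4 is 0.21 Å longer than the calculated value.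

Next come bond orders and charges. The bond orders are of Wiberg's kind, in the IAO basis and the charges are IAO charges, at B3LYP-D3(BJ)/def2-SVP. The two changing bonds carry a bond order of 0.69 for C8-C4 at the transition state and a bond order of 0.45 for C8-N5. The three reacting atoms are the next thing to read. C8 carries a charge of 0.08 e on C8 at the reactant end of the path and a charge of 0.09 e on C8 at the transition state. N5 carries a charge of -0.10 e on N5 at the reactant end of the path and a charge of -0.18 e on N5 at the transition state. C4 carries a charge of -0.08 e on C4 at the reactant end of the path and a charge of -0.06 e on C4 at the transition state.

What is the shape of the path? Along the path the bonds change in one stage. How far have the bonds come at the top of the climb? C8-C4 stands at 62% of its change in bond order at the transition state, and C8-N5 stands at 59% of its change in bond order. The two forming and breaking bonds have made 60% of their change in bond order on average. The blind forecast that the transition state would be central does not hold: the transition state is late.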